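Let us begin with what the forecaster had in front of it: the structures and the bonds that change, along with the level and the medium. It could see no number of the calculation. We put the reaction on the board as it saw it: `c1(nc(-c2ccc3c(c2)cccc3)sc1)C[N:1]1CCc2cc(OC)c(cc2C1)OC.C[CH2:5][Br:2]>>COc1cc2c(cc1OC)C[N@@+:1](Cc1csc(-c3ccc4ccccc4c3)n1)([CH2:5]C)CC2.[Br-:2]`

As drawn, the step is a displacement of halide from an alkyl halide by a tertiary amine.

Let us read the drawing together. On the left, N1 is the nitrogen of a six-membered ring fused to a benzene ring, and that benzene ring bears two methoxy groups. N1 also carries a methylene group joined to a thiazole, and the thiazole bears a naphthyl group. The other partner is bromoethane, with C5 as its methylene carbon. On the right, N1 bears four carbon substituents and a formal positive charge, and bromide stands alone as the anion. N1-C5 forms and C5-Br2 breaks.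

Now we retell the forecaster's thinking. The forecaster reasoned that two neutral partners must create charge here. The only offset would be the attraction within the separating ion pair and the polarisable aromatic framework. The forecaster thought N1 would be a fairly basic nucleophile. The thiazole should slightly lower that nucleophilicity. The forecaster argued that the methyl group on C5 would have to sit beside the substituents on N1 at some cost. Bromide should be a good leaving group and should offset part of that penalty. Charge separation should make the transition state late. The forecaster expected a considerably stretched C5-Br2. It expected N1-C5 to be fairly advanced but somewhat longer than in a methyl case. From all this the forecaster inferred one figure for the barrier and one length for each changing bond.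

Now we turn to the numbers. For what comes next, the zero is the two partners' complex, in gas-phase free energy (low modes treated after Grimme, at 298 K and 1 atm), save where noted. A neural network potential named OrbMol v2 yielded both geometries and energies.

How high is the step? The calculation arrives at a barrier of 26.6 kcal/mol. The blind forecast of 26.0 kcal/mol for the barrier was 0.6 kcal/mol too low. A single starting conformer stands behind the barrier.

Next we look at the saddle point itself. GFN2-xTB yielded both the charges and the Wiberg bond orders.

We take C5-Br2, the bond that breaks. The saddle point carries a C5-Br2 bond order of 0.53 in the transition state. The reactant picture has C5-Br2 of length 1.96 Å at the path's reactant end, and the saddle point shows C5-Br2 at 2.54 Å at the transition state. The guess of 2.50 Å for C5-Br2 proved 0.04 Å too short.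

Now we take N1-C5, the new bond. The saddle point carries an N1-C5 bond order of 0.33. The product picture has N1-C5 of length 1.52 Å at the product end, and the saddle point shows an N1-C5 length of 2.04 Å at the saddle point. The guess of 2.07 Å for N1-C5 came out 0.03 Å too long. The potential stands in for ωB97M-V/def2-TZVPD.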